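How do I follow this azide and this alkene through their reaction, one bond at a time?

Let us begin with the ring of five atoms in which the bonds change, and find its members by their labels in the reaction as drawn: `C=C[N:6]=[N+:8]=[N-:5].CCO[CH:1]=[C:4](C)C>>C=C[N:6]1[N:8]=[N:5][C@@H:1](OCC)[C:4]1(C)C`. On the left stand two molecules. N6, N8 and N5 are the three nitrogens of the azide chain: N6 carries the vinyl group, N8 has the formal positive charge and N5 the formal negative charge. C1 and C4 are the two carbons of the alkene's double bond: C1 carries the ethoxy group and one hydrogen, and C4 carries two methyl groups. On the right stands one molecule with one ring, and going round it you meet N6, N8, N5, C1, C4 and then N6 again.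

Now compare the two sides. N6-C4 forms and N5-C1 forms, so two new bonds join the molecules. N6-N8 drops to a single bond. C4-C1 drops to a single bond. The vinyl group stays on N6, the ethoxy group stays on C1, and the two methyl groups stay on C4. The step drawn here, read from left to right, is a 1,3-dipolar cycloaddition of an azide to an alkene.

Two terms come in before we follow the path. One term concerns the bonds: by bond order is meant the Wiberg bond order in the IAO basis. The other concerns the energies: what follows is electronic energy at B3LYP-D3(BJ)/def2-SVP in the gas phase, with each barrier counted from the complex of the two partners, wherever nothing else is named. The path runs in one stage.

Where does the transition state lie? 40% of the stretch of the path in which the bonds change lies before the transition state. The atoms to watch at that point are the pairs N6, C4 and N5, C1, and in the calculation at 40% of the stretch of the path in which the bonds change, the electronic energy at B3LYP-D3(BJ)/def2-SVP in the gas phase is 21.8 kcal/mol above the complex of the two partners, with N6-C4 at 2.20 Å (bond order 0.28), N5-C1 at 2.14 Å (0.35).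

How high is the barrier? The climb comes out as a 21.8 kcal/mol barrier at B3LYP-D3(BJ)/def2-SVP in the gas phase, in electronic energy, above the complex of the two partners, and beside it stands a 27.3 kcal/mol barrier at ωB97M-V/def2-TZVP//B3LYP-D3(BJ)/def2-SVP in the gas phase, in electronic energy, above the complex of the two partners.

How much of their change in bond order have the two forming bonds made at the transition state? The two forming bonds have made 33% of their change in bond order at the transition state, on average: by that measure (under 40% early, over 60% late) it is early; where it lies on the way, in per cent of the stretch, is another measure.

Now look again at N6-C4 and N5-C1, the two bonds of the new ring that the drawing marks as forming: at 76% of the stretch of the path in which the bonds change, the electronic energy at B3LYP-D3(BJ)/def2-SVP in the gas phase is 6.8 kcal/mol above the complex of the two partners, with N6-C4 at 1.88 Å (bond order 0.67), N5-C1 at 1.71 Å (0.79).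

The path goes on beyond the point at 76% of that stretch: the energy there is still 27.1 kcal/mol above the minimum at the product end of the path. For the step as drawn, the calculation arrives at a -20.3 kcal/mol reaction energy at B3LYP-D3(BJ)/def2-SVP in the gas phase, in electronic energy, between the minima at the two ends of the path.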